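The forecaster thought at once of a cycloaddition between a four-carbon diene unit and a ring alkene. The drawn structures support the bookkeeping: in `F[C:6]([CH:2]=[CH2:5])=[CH2:3].O=C1NC(=O)[CH:9]=[CH:4]1>>O=C1NC(=O)[C@@H:9]2[CH2:3][C:6](F)=[CH:2][CH2:5][C@H:4]12` the bonds C5-C4 and C3-C9 form, and a six-membered carbocycle appears in the product, joined to the five-membered imide ring along C4-C9. To fix the names, partner A is `[CH2:5]=[CH:2][C:6](=[CH2:3])F`, which bears C2, C3, C5 and C6, and partner B is `O=C1[CH:4]=[CH:9]C(=O)N1`, which bears C4 and C9. The fluorine atom stands on C6, an inner carbon of partner A, next to the methylene end C3. The other methylene end is C5. In partner B, C4 and C9 each carry one carbonyl group of the imide.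

The forecaster reasoned that the lone pairs of fluorine would push some electron density toward the ends of the diene, and that this should help the addition only slightly. It reasoned that the two carbonyl groups should make partner B a willing acceptor. The symmetry of partner B was thought to make the two new bonds almost equivalent, so both lengths were expected to lie close to each other. The forecaster argued that C3 should be the slightly stronger nucleophile of the two ends, so the bond at C3 was expected to be the somewhat shorter one. For the barrier, the forecaster reasoned from what hybrid functionals with a dispersion term would usually give for cycloadditions of this type. The forecaster assumed that bringing the diene into a reactive shape would cost little, and it reasoned that with a willing acceptor the saddle point should come early, with the new bonds still long.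

The computed saddle point is the exo one, and its reacting atoms form a ring of six atoms. Geometry is the natural place to begin. The optimised structure has C5-C4 measuring 2.30 Å at the transition state. For this bond, the forecast of 2.28 Å for C5-C4 was 0.02 Å too short, which counts as a hit. The same structure shows C3-C9 measuring 2.26 Å. The forecast of 2.24 Å for C3-C9 was 0.02 Å too short, which counts as a hit.

How high does this structure lie? On conventions, what follows is electronic energy at PBE0-D3(BJ)/def2-TZVP on geometries from B3LYP-D3(BJ)/def2-SVP in the gas phase wherever nothing else is named, with each barrier counted from the separated molecules. A split of the climb into the deformation of each partner and their mutual attraction is available at the level of the geometries: there is an electronic distortion energy of partner A of 18.4 kcal/mol at B3LYP-D3(BJ)/def2-SVP in the gas phase. Beside it stands an electronic distortion energy of partner B of 8.4 kcal/mol at B3LYP-D3(BJ)/def2-SVP in the gas phase. Against both is set an electronic interaction energy of -16.7 kcal/mol between the two distorted partners at the transition state at B3LYP-D3(BJ)/def2-SVP in the gas phase. The calculation then arrives at a barrier of 10.3 kcal/mol in electronic energy above the separated molecules at PBE0-D3(BJ)/def2-TZVP//B3LYP-D3(BJ)/def2-SVP in the gas phase. Regarding this height, the blind forecast of 16.5 kcal/mol for the barrier in electronic energy above the separated molecules at PBE0-D3(BJ)/def2-TZVP//B3LYP-D3(BJ)/def2-SVP in the gas phase was 6.2 kcal/mol too high.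

What remains is the position of the saddle point along the way from reactants to product. For what comes next, charges are IAO charges and bond orders are Wiberg bond orders in the IAO basis, at B3LYP-D3(BJ)/def2-SVP. Between the two molecules, partner A has given up 0.14 e of charge at the transition state. In the new bonds themselves, C5-C4 has made 32% of its change in bond order at the transition state, and C3-C9 has made 35% of its change in bond order. On the question of position, the blind forecast that the transition state would be early holds: the saddle point is early.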